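`C1(N(c2cc(c(cc2)CNC(N(C[CH:5]=[CH2:7])c2ccc(c([c:6]2)C)S(=O)(F)=O)=O)Cl)C(=NC(=N1)N)N)(C)C`

The bonds at issue are C7-C6 and C7-C5, in the reaction `C1(N(c2cc(c(cc2)CNC(N(C[CH:5]=[CH2:7])c2ccc(c([c:6]2)C)S(=O)(F)=O)=O)Cl)C(=NC(=N1)N)N)(C)C>>[CH:5]1CN(C(=O)NCc2c(cc(cc2)N2C(N)=NC(=NC2(C)C)N)Cl)c2[c:6](c(C)c(cc2)S(F)(=O)=O)[CH2:7]1`. As drawn, C7-C6 forms and C7-C5 drops to a single bond; no bond is drawn as breaking. The change drawn is an attack of an aryl radical on an allyl group that closes a six-membered ring. C6 is the ring carbon that carries the unpaired electron in the reactant, and it stands between the ring carbon bearing the methyl group and the ring carbon bearing the nitrogen. That nitrogen also holds a carbonyl group and a methylene group, and the methylene group links it to C5. C7 is the terminal methylene of the allyl group. In the product the unpaired electron is drawn on C5, within the new ring. The sulfonyl fluoride group sits on the ring carbon next to the one bearing the methyl group.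

Does the methyl group beside C6 bear on the closure? This single case offers no comparison that could say so. What can be asked of it is narrower: how far apart are C7 and C6 at the transition state, and how long is C7-C5 there? The transition state has C7-C6 of length 2.32 Å at the saddle point and C7-C5 measuring 1.35 Å at the saddle. For comparison, the reactant has C7-C5 at 1.32 Å at the start of the path. The product has C7-C6 measuring 1.51 Å at the path's end and C7-C5 measuring 1.49 Å at the product end of the path.

What, then, does this closure cost, and what does it release? For the energies, the zero is the path's first minimum, in gas-phase free energy (Grimme's treatment of low modes, 1 atm and 298 K). Both geometries and energies were obtained with a neural network potential named OrbMol v2. The step has a 3.5 kcal/mol barrier. For the product side, the calculation finds a reaction energy of -37.5 kcal/mol, from the first minimum to the last. The path was followed from one initial conformer. The potential approximates ωB97M-V/def2-TZVPD.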